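The groups around the reacting atoms can be read straight off the drawing: `C[C:3]([CH3:8])=[CH:7]/[C:5](C)=[N:2]/CC#N>>C[C:3](=[CH2:8])/[CH:7]=[C:5](/C)[NH:2]CC#N`. As drawn, from left to right, this step is a [1,5] sigmatropic shift of hydrogen from a methyl group, cis to the imine carbon and facing the lone pair of nitrogen, to the nitrogen of a 1-azadiene, giving a dienamine. In the starting molecule, C3 carries two methyl groups and a double bond to C7. One of those methyl groups has the carbon C8, which holds H8, the hydrogen that moves. C7 bears one hydrogen and links C3 to C5. C5 carries a methyl group of its own and a double bond to N2. Besides that double bond, N2 has a cyanomethyl group as its one substituent, so this nitrogen starts with no hydrogen on it. The five atoms C8, C3, C7, C5 and N2 make up the chain, and H8 passes from one end of it to the other: H8-C8 breaks and H8-N2 forms. Along the chain the double bonds change places. C8-C3 rises to a double bond, C3-C7 drops to a single bond, C7-C5 rises to a double bond, and C5-N2 drops to a single bond. The product has a methylene end at C8 and an N-H bond at N2. The geometries come from B3LYP-D3(BJ)/def2-SVP; the barriers, electronic energies in the gas phase, count from the reactant at its lowest located minimum. This step's barrier reads 23.9 kcal/mol at B3LYP/def2-SVP and 23.4 kcal/mol at B3LYP-D3(BJ)/def2-SVP, a move by -0.5 kcal/mol. The 193 steps of its class computed alike show -0.7 kcal/mol in the median for that change, eight of ten between -1.4 kcal/mol and -0.4 kcal/mol: this step lies inside that span. For a next step computed alike expect the barrier at B3LYP-D3(BJ)/def2-SVP within 0.7 kcal/mol of its barrier at B3LYP/def2-SVP plus the class's median: eight of ten or more of the counted steps lay inside. Left as it stands, this step's 23.9 kcal/mol at B3LYP/def2-SVP lies 0.5 kcal/mol from its barrier at B3LYP-D3(BJ)/def2-SVP; the median puts the sum at 23.2 kcal/mol, a distance of 0.2 kcal/mol: within the allowance. This step does not belong to the 193 steps counted.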